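Read from `CC(C)(C)[CH:5]=[C:4]=O.O=[C:6]=[CH:9]Cl>>CC(C)(C)[C@H:5]1[C:4](=O)[C@H:9](Cl)[C:6]1=O`, two bonds have to be made, C5-C6 and C4-C9, and two carbon-carbon double bonds have to give way: C5-C4 drops to a single bond, and C9-C6 drops to a single bond.

The step drawn here, read from left to right, is a [2+2] cycloaddition of two ketenes to a cyclobutane-1,3-dione.

One molecule, `CC(C)(C)[CH:5]=[C:4]=O`, is a ketene whose terminal carbon C5 bears a tert-butyl group and one hydrogen. C5 is double-bonded to C4, and C4 carries a doubly bonded oxygen and no other substituent. The other molecule, `O=[C:6]=[CH:9]Cl`, is also a ketene. Its terminal carbon C9 bears a chlorine atom and one hydrogen, and it is double-bonded to C6, which carries a doubly bonded oxygen and no other substituent. The labels show how the two molecules are paired: each substituted carbon is joined to the carbonyl carbon of the other molecule. C5, with its tert-butyl group, is joined to C6, and C9, with its chlorine atom, is joined to C4. Neither substituted carbon is joined to the other, and the two carbonyl carbons are likewise left unbonded to each other. The two carbon-oxygen double bonds, the carbon-chlorine bond and the tert-butyl group stand on both sides of the arrow as drawn. New in `CC(C)(C)[C@H:5]1[C:4](=O)[C@H:9](Cl)[C:6]1=O` is a ring of four carbon atoms. C4 and C6 lie opposite each other as its two ketone carbons. C5 and C9 lie opposite each other as tetrahedral ring carbons, and each is drawn with a defined configuration: C5 bears the tert-butyl group and a hydrogen, and C9 bears the chlorine atom and a hydrogen.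

Geometries from B3LYP-D3(BJ)/def2-SVP; on them electronic energies in the gas phase, barriers from the separated molecules.

This step's barrier is 10.8 kcal/mol at M06-2X/def2-TZVP and 10.4 kcal/mol at ωB97M-V/def2-TZVP: it moves by -0.4 kcal/mol.

The class's own record, 99 steps computed alike: a median move of -0.4 kcal/mol, eight of ten from -1.3 kcal/mol to +0.2 kcal/mol: this step lies inside that span.

A small median move, -0.4 kcal/mol: on a next step of this class computed alike allow for 0.9 kcal/mol around the barrier at M06-2X/def2-TZVP with the median added: so near the sum came to the barrier at ωB97M-V/def2-TZVP in eight of ten or more of these steps.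

On this step itself 10.8 kcal/mol with the median added gives 10.4 kcal/mol, 0.0 kcal/mol from the 10.4 kcal/mol at ωB97M-V/def2-TZVP: within that allowance.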